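What happens to the bonds in `O=[C:7]1[O:2][CH2:5][C@H:4]1C(F)(F)F>>O=[C:7]=[O:2].FC(F)(F)[CH:4]=[CH2:5]`, and how high is the barrier of this step?

Two bonds have to break, C4-C7 and C5-O2, and no new link forms between atoms that were apart. As drawn, from left to right, this step is a loss of carbon dioxide from a beta-lactone ([2+2] cycloreversion to an alkene).

Start with the reactant. Its ring has four atoms as drawn: C7, O2, C5 and C4, with C4 joined back to C7. C7 is the carbonyl carbon: it carries a double bond to an oxygen outside the ring, an atom with no label, and a single bond to the ring oxygen O2. O2 links C7 to C5. C5 is a methylene carbon with two hydrogens, and it is bonded to C4. C4 bears one hydrogen and the trifluoromethyl group, and it is the one stereocentre of the molecule. No atom in the drawing carries a formal charge.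

The two breaking bonds are both ring bonds and share no atom: C4-C7 joins the carbon with the trifluoromethyl group to the carbonyl carbon, and C5-O2 joins the methylene carbon to the ring oxygen. The bonds of the trifluoromethyl group appear unchanged on both sides of the drawing, and so does the double bond from C7 to the unlabelled oxygen.

The ring is gone from the products, and two molecules stand in its place. O2-C7 rises to a double bond, and C7 now bears two double bonds to oxygen, as carbon dioxide. C4-C5 rises to a double bond, in an alkene with a methylene end at C5, and C4 is no longer a stereocentre.

The geometries come from B3LYP-D3(BJ)/def2-SVP; the barriers, electronic energies in the gas phase, count from the reactant at its lowest located minimum. At B3LYP/def2-SVP this step's barrier is 40.4 kcal/mol, at B3LYP-D3(BJ)/def2-SVP 39.9 kcal/mol: a move by -0.5 kcal/mol. For that change the class's median is -0.8 kcal/mol over 167 steps computed alike; eight of ten lie between -1.3 kcal/mol and -0.5 kcal/mol; this step lies at the upper edge of that span. For a next step of this class computed alike: add the class's median to the barrier at B3LYP/def2-SVP and allow for 0.5 kcal/mol: in eight of ten or more of these steps the sum lay that near the barrier at B3LYP-D3(BJ)/def2-SVP. On this step itself 40.4 kcal/mol with the median added gives 39.6 kcal/mol, 0.3 kcal/mol from the 39.9 kcal/mol at B3LYP-D3(BJ)/def2-SVP: within that allowance; with nothing added the two barriers lie 0.5 kcal/mol apart; this step is itself among the 167 steps counted.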